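Start with me at the reactant end of the path, where every bond still stands as drawn. Here is the whole step: `C[C:8]#[N+:5][CH2-:7].C[C:6]#[C:2]c1cccc([N+](=O)[O-])c1>>C[C:8]1=[N:5][CH2:7][C:6](C)=[C:2]1c1cccc([N+](=O)[O-])c1`. As drawn, from left to right, this step is a 1,3-dipolar cycloaddition of a nitrile ylide to an alkyne.

One partner is `C[C:8]#[N+:5][CH2-:7]`. C8 carries a methyl group and is triply bonded to N5, which bears the positive charge. N5 is joined to C7, a methylene end with the negative charge. The other partner is `C[C:6]#[C:2]c1cccc([N+](=O)[O-])c1`. Here C2 and C6 share a triple bond. C6 carries a methyl group, and C2 carries a benzene ring with a nitro group in the meta position.

Now the right side, `C[C:8]1=[N:5][CH2:7][C:6](C)=[C:2]1c1cccc([N+](=O)[O-])c1`. The two partners have become one molecule with a new ring of five atoms. Count the atoms with me: C8, N5, C7, C6 and C2 make up that ring. Which bonds must form? Read the labels across the arrow: C8 is bonded to C2 and C7 is bonded to C6, so two bonds form. What happens to the old triple bonds? C2-C6 is drawn double on the right, and so is C8-N5. And C7-N5? It is drawn single on both sides of the arrow. Keep these labels in front of you for the whole walk.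

The drawing alone leaves open how high the path climbs and where along it the transition state stands; for those you need the calculation. You will want two conventions in hand as we walk the path. Unless something else is named, an energy here is an electronic energy at B3LYP-D3(BJ)/def2-SVP in the gas phase, and a barrier is counted from the complex of the two partners. Charges are IAO charges and bond orders are Wiberg bond orders in the IAO basis.

Look at C8 and C2, and at C7 and C6. How far apart do they stand near the start of the stretch in which the bonds change? 2% into the stretch of the path in which the bonds change, the electronic energy at B3LYP-D3(BJ)/def2-SVP in the gas phase stands at 7.9 kcal/mol above the complex of the two partners; C8-C2 is 2.72 Å long (bond order 0.05), C7-C6 is 2.83 Å long (0.06).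

Keep walking. Where does the transition state lie? The transition state lies at 28% of the stretch of the path in which the bonds change. How high is it? The calculation gives a barrier in electronic energy above the complex of the two partners at B3LYP-D3(BJ)/def2-SVP in the gas phase that comes to 11.2 kcal/mol. Beside it stands a barrier in electronic energy above the complex of the two partners at ωB97M-V/def2-TZVP//B3LYP-D3(BJ)/def2-SVP in the gas phase that comes to 12.0 kcal/mol. How far have the two forming bonds come at that point? The two forming bonds have made 19% of their change in bond order at the transition state, on average: by that measure (under 40% early, over 60% late) it is early; where it lies on the way, in per cent of the stretch, is another measure. Along the path the bonds change in one stage.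

Now move on to C8-C2 and C7-C6 once more. How long are they, and what are their bond orders, towards the far end of the stretch? 97% into the stretch of the path in which the bonds change, the electronic energy at B3LYP-D3(BJ)/def2-SVP in the gas phase stands at 58.9 kcal/mol below the complex of the two partners; C8-C2 is 1.69 Å long (bond order 0.94), C7-C6 is 1.54 Å long (0.99). At 97% of that stretch the path is not yet at its end: the energy there lies 25.2 kcal/mol above the minimum at the product end of the path. For the whole step the calculation finds a reaction energy of -84.1 kcal/mol in electronic energy between the minima at the two ends of the path at B3LYP-D3(BJ)/def2-SVP in the gas phase. On the same geometries the more reliable ωB97M-V/def2-TZVP gives this step a reaction energy of -91.3 kcal/mol.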